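The drawing shows which groups sit where: `C/[CH:8]=[CH:5]/[CH:2]=[CH:1]/Cl.Fc1cc(F)cc([CH:7]=[O:9])c1>>C[C@@H:8]1[CH:5]=[CH:2][C@H:1](Cl)[O:9][C@H:7]1c1cc(F)cc(F)c1`. On the open chain, a chlorine sits on C1 at one end and a methyl group sits on C8 at the other. On the aldehyde, C7 carries a ring with two fluorines, and O9 is the carbonyl oxygen. C8-C7 and C1-O9 are the two bonds that form. C5-C2 rises to a double bond, while C8-C5 and C2-C1 drop to single bonds. C7-O9 also drops to a single bond.

As drawn, from left to right, this step is a hetero-Diels-Alder reaction of a diene with a heterodienophile.

The forecaster reasoned that the carbonyl group would be a poor partner because its pi bond was strong. With no catalyst present, it expected the barrier to sit above that of an all-carbon case. The two fluorines should make C7 more electrophilic and help a little. The chlorine on C1 should help a little too. The forecaster reasoned that turning one carbon-carbon pi bond and one carbon-oxygen pi bond into two new single bonds would release energy. It expected less release than in an all-carbon case because the carbonyl pi bond was strong and conjugation with the ring would be lost.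

Now for the climb itself, over the exo saddle point, where the reacting atoms form a ring of six atoms. Energies are given in electronic energy at ωB97M-V/def2-TZVP//B3LYP-D3(BJ)/def2-SVP in the gas phase and a barrier is counted from the separated molecules, unless something else is named. The calculation arrives at a barrier that comes to 25.9 kcal/mol in electronic energy above the separated molecules at ωB97M-V/def2-TZVP//B3LYP-D3(BJ)/def2-SVP in the gas phase. On the height of this saddle point, the blind forecast of 28.0 kcal/mol for the barrier in electronic energy above the separated molecules at ωB97M-V/def2-TZVP//B3LYP-D3(BJ)/def2-SVP in the gas phase turned out 2.1 kcal/mol too high.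

A chemist planning a reaction will want to know what that number leaves out. Zero-point energy comes in next, with a barrier that comes to 27.6 kcal/mol in electronic energy with zero-point energy above the separated molecules at ωB97M-V/def2-TZVP//B3LYP-D3(BJ)/def2-SVP in the gas phase. Enthalpy brings a barrier that comes to 26.8 kcal/mol in enthalpy above the separated molecules at ωB97M-V/def2-TZVP//B3LYP-D3(BJ)/def2-SVP in the gas phase. Free energy brings a barrier that comes to 41.3 kcal/mol in free energy (harmonic, 1 atm) above the separated molecules at ωB97M-V/def2-TZVP//B3LYP-D3(BJ)/def2-SVP in the gas phase. The barrier, counted from the separated molecules, rises by 15.4 kcal/mol when free energy (harmonic, 1 atm) takes the place of electronic energy at B3LYP-D3(BJ)/def2-SVP in the gas phase. Treating the low modes separately gives a barrier that comes to 42.3 kcal/mol in free energy (low modes after Grimme, 1 atm) above the separated molecules at ωB97M-V/def2-TZVP//B3LYP-D3(BJ)/def2-SVP in the gas phase.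

The standard state for dissolved species is a fixed concentration of a mole per litre, in place of a fixed pressure. That choice brings a barrier that comes to 39.4 kcal/mol in free energy (harmonic, 1 M) above the separated molecules at ωB97M-V/def2-TZVP//B3LYP-D3(BJ)/def2-SVP in the gas phase. With the low-mode treatment it brings a barrier that comes to 40.4 kcal/mol in free energy (low modes after Grimme, 1 M) above the separated molecules at ωB97M-V/def2-TZVP//B3LYP-D3(BJ)/def2-SVP in the gas phase.

The step ends in the ring product. The path closes with a -25.7 kcal/mol reaction energy in electronic energy between the minima at the two ends of the path at ωB97M-V/def2-TZVP//B3LYP-D3(BJ)/def2-SVP in the gas phase. The same minima also show a -21.6 kcal/mol reaction energy in electronic energy between the minima at the two ends of the path at B3LYP-D3(BJ)/def2-SVP in the gas phase. The separated molecules show a -28.9 kcal/mol reaction energy in electronic energy between the separate, relaxed molecules of the two sides at ωB97M-V/def2-TZVP//B3LYP-D3(BJ)/def2-SVP in the gas phase. As for where the step ends up, the blind forecast of -16.0 kcal/mol for the reaction energy in electronic energy between the separate, relaxed molecules of the two sides at ωB97M-V/def2-TZVP//B3LYP-D3(BJ)/def2-SVP in the gas phase turned out 12.9 kcal/mol too high.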